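`N/[C:8](=N/O)[CH:7](N)[C-:1]=[NH2+:9]`

A: Begin with the ring in which the bonds change. It has three atoms: C1, C7 and C8. In the reactant `N/[C:8](=N/O)[CH:7](N)[C-:1]=[NH2+:9]` C8 is the carbon that carries an amino group and the oxime nitrogen, and it is bonded to C7. C7 bears a hydrogen and an amino group, and its other neighbour is C1, drawn with a negative charge and a double bond to the positively charged N9.

B: And the product?

A: `N[C:8](=N/O)/[C:1]([NH2:9])=[CH:7]/N`. The same C8 group now hangs on C1. So C8-C1 forms and C8-C7 breaks. This is a shift of the whole amidoxime carbon from one carbon to its neighbour.

B: The rest of the skeleton has to follow. What do the drawings show for C1-C7 and C1-N9?

A: C1-C7 rises to a double bond. C1-N9 drops to a single bond, and the formal charges on C1 and N9 are gone in the product.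

B: Then the questions. Where on the path does the transition state lie? How high is it? Where does C8 stand between its two partners near the top, and what is left of the old bond further on?

A: Two conventions come in ahead of any numbers. What follows is electronic energy at B3LYP-D3(BJ)/def2-SVP in the gas phase wherever nothing else is named, with each barrier counted from the minimum at the reactant end of the path. Also, the bond orders are of Wiberg's kind, in the IAO basis.

B: Fine. Is the shift one event, or does the path show separate episodes?

A: The calculation finds that along the path the bonds change in one stage.

B: Where is the top?

A: According to the calculation, the transition state lies at 23% of the stretch of the path in which the bonds change.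

B: How does that place look when it is judged by the bonds themselves?

A: There judged by how far the bond changes have come, the transition state is central.

B: Now the height.

A: The calculation gives a barrier of 23.8 kcal/mol in electronic energy above the minimum at the reactant end of the path at B3LYP-D3(BJ)/def2-SVP in the gas phase. On the same geometries the second method gives a barrier of 26.7 kcal/mol in electronic energy above the minimum at the reactant end of the path at ωB97M-V/def2-TZVP//B3LYP-D3(BJ)/def2-SVP in the gas phase.

B: Show me the three-membered ring close to the top. I want both distances from C8, to C1 and to C7, with their bond orders.

A: The calculation finds that at 25% of the stretch of the path in which the bonds change the electronic energy at B3LYP-D3(BJ)/def2-SVP in the gas phase is 23.5 kcal/mol above the minimum at the reactant end of the path, with C8-C1 at 1.72 Å (bond order 0.60), C8-C7 at 1.76 Å (0.53).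

B: So there C8 is held by both carbons. For each of the two bonds, where is the midpoint of its change?

A: By the calculated bond orders, C8-C1 reaches half of its change at 23% of the stretch of the path in which the bonds change, and C8-C7 reaches half of its change at 27% of that stretch.

B: Move on toward the product end. What I look at next is whether C7 still has any hold on C8, how long the new bond is there, and where the energy stands relative to the starting minimum.

A: The calculation finds that at 75% of the stretch of the path in which the bonds change the electronic energy at B3LYP-D3(BJ)/def2-SVP in the gas phase is -14.4 kcal/mol above the minimum at the reactant end of the path, with C8-C1 at 1.49 Å (bond order 0.98), C8-C7 at 2.25 Å (0.04).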